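`C[C:9](C)=[N+:3]=[N-:5].CCC[C:7](C)=[CH2:6]`

Two methyl groups sit on C9 of the diazo compound `C[C:9](C)=[N+:3]=[N-:5]`, next to the N3 and N5 chain. The alkene `CCC[C:7](C)=[CH2:6]` has a bare methylene end at C6, and its other end, C7, carries a methyl group and a propyl chain. Drawn whole, the step is `C[C:9](C)=[N+:3]=[N-:5].CCC[C:7](C)=[CH2:6]>>CCC[C@:7]1(C)[N:5]=[N:3][C:9](C)(C)[CH2:6]1`.

The step drawn here, read from left to right, is a 1,3-dipolar cycloaddition of a diazo compound to an alkene.

Two bonds form, C9-C6 and N5-C7. C6-C7 drops to a single bond, and C9-N3 drops to a single bond. C9 keeps its two methyl groups and now also bears C6. C7 keeps its methyl group and propyl chain and now also bears N5. The product `CCC[C@@]1(C)CC(C)(C)N=N1` holds a five-membered ring.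

How high is the climb to that ring? And which of several correct numbers is meant when a chemist says "the barrier"? What happens to it when the kind of energy, the method or the surroundings change?

To start with a fixed reference, energies are given in electronic energy at ωB97M-V/def2-TZVP//B3LYP-D3(BJ)/def2-SVP in the gas phase and a barrier is counted from the separated molecules, unless something else is named. On that footing the step has a 13.3 kcal/mol barrier at ωB97M-V/def2-TZVP//B3LYP-D3(BJ)/def2-SVP in the gas phase, in electronic energy, above the separated molecules. With zero-point energy counted, the calculation finds a 14.4 kcal/mol barrier at ωB97M-V/def2-TZVP//B3LYP-D3(BJ)/def2-SVP in the gas phase, in electronic energy with zero-point energy, above the separated molecules. Enthalpy comes next, with a 13.8 kcal/mol barrier at ωB97M-V/def2-TZVP//B3LYP-D3(BJ)/def2-SVP in the gas phase, in enthalpy, above the separated molecules. Free energy is the next stop, and here the step shows a 27.2 kcal/mol barrier at ωB97M-V/def2-TZVP//B3LYP-D3(BJ)/def2-SVP in the gas phase, in free energy (harmonic, 1 atm), above the separated molecules.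

The treatment of low modes after Grimme places the entropy of each vibration between that of a harmonic oscillator and that of a free rotor, closer to the rotor the softer the vibration, while zero-point energy and enthalpy stay harmonic. With this treatment the step has a 27.7 kcal/mol barrier at ωB97M-V/def2-TZVP//B3LYP-D3(BJ)/def2-SVP in the gas phase, in free energy (low modes after Grimme, 1 atm), above the separated molecules. A change of standard state gives a 25.3 kcal/mol barrier at ωB97M-V/def2-TZVP//B3LYP-D3(BJ)/def2-SVP in the gas phase, in free energy (harmonic, 1 M), above the separated molecules for the harmonic treatment and a 25.8 kcal/mol barrier at ωB97M-V/def2-TZVP//B3LYP-D3(BJ)/def2-SVP in the gas phase, in free energy (low modes after Grimme, 1 M), above the separated molecules for the low-mode treatment.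

What does the choice of method do to this barrier? Keeping the structures of the saddle point and of the minima on both sides as B3LYP-D3(BJ)/def2-SVP gave them, the barrier in electronic energy above the separated molecules in the gas phase is 10.4 kcal/mol at B3LYP-D3(BJ)/def2-SVP, 17.2 kcal/mol at B3LYP/6-31G(d), 13.6 kcal/mol at ωB97X-D/6-311+G(d,p) and 13.3 kcal/mol at ωB97M-V/def2-TZVP. Two of these methods can also be read as shifts. Set against B3LYP-D3(BJ)/def2-SVP, B3LYP/6-31G(d)//B3LYP-D3(BJ)/def2-SVP raises the barrier, counted from the separated molecules, by 6.8 kcal/mol; both barriers are in electronic energy in the gas phase. Set against B3LYP-D3(BJ)/def2-SVP, ωB97X-D/6-311+G(d,p)//B3LYP-D3(BJ)/def2-SVP raises the barrier, counted from the separated molecules, by 3.2 kcal/mol; both barriers are in electronic energy in the gas phase.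

How far does a surrounding solvent move the barrier? Going from the gas phase to a conductor-like polarizable continuum model of acetonitrile at B3LYP-D3(BJ)/def2-SVP, in electronic energy, moves the barrier, counted from the separated molecules, by 0.9 kcal/mol: the two values count as about the same, and going from the gas phase to the SMD (solvation model based on density) continuum model of acetonitrile at B3LYP-D3(BJ)/def2-SVP, in electronic energy, moves the barrier, counted from the separated molecules, by 0.3 kcal/mol: the two values count as about the same. Then, for a second solvent, going from the gas phase to a conductor-like polarizable continuum model of toluene at B3LYP-D3(BJ)/def2-SVP, in electronic energy, moves the barrier, counted from the separated molecules, by 0.5 kcal/mol: the two values count as about the same, and going from the gas phase to the SMD (solvation model based on density) continuum model of toluene at B3LYP-D3(BJ)/def2-SVP, in electronic energy, moves the barrier, counted from the separated molecules, by 0.2 kcal/mol: the two values count as about the same.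

Where does the step lead? The step has a reaction energy of -30.0 kcal/mol at B3LYP-D3(BJ)/def2-SVP in the gas phase, in electronic energy, between the minima at the two ends of the path. The path shows a reaction energy of -39.1 kcal/mol at ωB97M-V/def2-TZVP//B3LYP-D3(BJ)/def2-SVP in the gas phase, in electronic energy, between the minima at the two ends of the path.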